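`CCO[C:5](=[CH2:3])[CH2:4][Se@:6](C)=[O:1]`

What the drawing offers at once is the substitution around the reacting atoms. The selenium atom Se6 carries a methyl group and the doubly bonded oxygen O1, and its third substituent is the methylene carbon C4. C4 is joined to C5, which bears the ethoxy group and is doubly bonded to the terminal methylene carbon C3. Read along the skeleton, the atoms O1, Se6, C4, C5 and C3 make a chain of five, with oxygen at one end and the unsubstituted methylene carbon at the other. The ethoxy group thus sits on the middle carbon of the allyl unit, and Se6 on one of its outer carbons.

The reaction as drawn is `CCO[C:5](=[CH2:3])[CH2:4][Se@:6](C)=[O:1]>>CCO[C:5]([CH2:3][O:1][Se:6]C)=[CH2:4]`. In the structure on the right of the arrow, C3 carries O1 and C4 carries no selenium: C3-O1 forms and C4-Se6 breaks. The double bond of the skeleton moves as well: C5-C4 rises to a double bond and C3-C5 drops to a single bond. Se6-O1 drops to a single bond, and selenium keeps its methyl group. The ethoxy group stays on C5. The step drawn here, read from left to right, is a [2,3]-sigmatropic rearrangement of an allylic sulfoxide or selenoxide (the Mislow-Evans type).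

What the drawing leaves open is the energy of this change and the place of the transition state along the path. Throughout, energies are given in electronic energy at B3LYP-D3(BJ)/def2-SVP in the gas phase, unless something else is named, and a barrier is counted from the minimum at the reactant end of the path. Further, by bond order is meant the Wiberg bond order in the IAO basis, by charge the IAO charge.

Two pairs of atoms carry the account: C3 with O1, the pair that gains a bond, and C4 with Se6, the pair that loses one. On the computed path, 2% into the stretch of the path in which the bonds change, the electronic energy at B3LYP-D3(BJ)/def2-SVP in the gas phase stands at 3.0 kcal/mol above the minimum at the reactant end of the path; C3-O1 is 2.77 Å long (bond order 0.04), C4-Se6 is 2.12 Å long (0.73).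

Where does the transition state lie? The transition state comes at 56% of the stretch of the path in which the bonds change. How far have C3-O1 and C4-Se6 changed there, counted as a pair? The two forming and breaking bonds have made 45% of their change in bond order at the transition state, on average: by that measure (under 40% early, over 60% late) it is central; where it lies on the way, in per cent of the stretch, is another measure.

Attention now turns to the same four atoms, C3, O1, C4 and Se6, at the saddle point. 56% into the stretch of the path in which the bonds change, the electronic energy at B3LYP-D3(BJ)/def2-SVP in the gas phase stands at 12.1 kcal/mol above the minimum at the reactant end of the path; C3-O1 is 2.11 Å long (bond order 0.33), C4-Se6 is 2.60 Å long (0.34). The point at 56% of that stretch is not the path's end: its energy stands 27.7 kcal/mol above the minimum at the product end of the path. For the step as a whole, the calculation gives a reaction energy in electronic energy between the minima at the two ends of the path at B3LYP-D3(BJ)/def2-SVP in the gas phase that comes to -15.6 kcal/mol.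

How high is the climb from the reactant end of the path? The calculation puts it at a barrier of 12.1 kcal/mol in electronic energy above the minimum at the reactant end of the path at B3LYP-D3(BJ)/def2-SVP in the gas phase. Beside this value stands a barrier of 22.4 kcal/mol in electronic energy above the minimum at the reactant end of the path at ωB97M-V/def2-TZVP//B3LYP-D3(BJ)/def2-SVP in the gas phase. The path has a single stage.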